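Look at what sits on the reacting atoms in `C[CH:5]([C:3](=O)O)/[CH:1]=[N:4]/O>>C/[CH:5]=[CH:1]\[N:4](O)[C:3](=O)O`. C5 carries a methyl group, a hydrogen and the carboxyl carbon C3. Its neighbour C1 bears one hydrogen and is double-bonded to N4, and N4 carries a hydroxyl group. You can read off at once what has to change. C3-N4 forms and C5-C3 breaks. C1-N4 drops to a single bond, and C5-C1 rises to a double bond. So the carboxyl group moves from C5 to N4, across C1. The reacting atoms C5, C1, N4 and C3 form a ring of four atoms at the transition state.

What would you expect from the structures alone? The forecaster reasoned that the nitrogen lone pair would attack the electrophilic carboxyl carbon. It thought that C3-N4 would begin to form first and that C5-C3 would give way only afterwards. The forecaster pictured a path in two stages through a single transition state. It argued that the four-membered arrangement, the loss of the C5-C3 bond and the partial loss of oxime conjugation would all push the barrier up. The forecaster reasoned that reactant and product would be of similar stability, so the transition state should sit near the middle of the path.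

Now walk along the path with me. You need two conventions for that. Unless something else is named, an energy here is an electronic energy at B3LYP-D3(BJ)/def2-SVP in the gas phase, and a barrier is counted from the minimum at the reactant end of the path. By bond order is meant the Wiberg bond order in the IAO basis, by charge the IAO charge.

Fix your eye on C3, N4 and C5: 1% into the stretch of the path in which the bonds change, the electronic energy at B3LYP-D3(BJ)/def2-SVP in the gas phase stands at 29.0 kcal/mol above the minimum at the reactant end of the path; C3-N4 is 2.13 Å long (bond order 0.09), C5-C3 is 1.58 Å long (0.90). Where does the transition state lie? The transition state comes at 48% of the stretch of the path in which the bonds change. Look again at C3-N4 and C5-C3 there: 48% into the stretch of the path in which the bonds change, the electronic energy at B3LYP-D3(BJ)/def2-SVP in the gas phase stands at 67.5 kcal/mol above the minimum at the reactant end of the path; C3-N4 is 1.61 Å long (bond order 0.69), C5-C3 is 2.11 Å long (0.40). The point at 48% of that stretch is not the path's end: its energy stands 59.1 kcal/mol above the minimum at the product end of the path. The step carries a reaction energy of 8.4 kcal/mol in electronic energy between the minima at the two ends of the path at B3LYP-D3(BJ)/def2-SVP in the gas phase. At this level the product lies further above the reactant than the forecaster's guess of similar stability suggested.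

How high is the climb to the transition state? The calculation gives a 67.5 kcal/mol barrier in electronic energy above the minimum at the reactant end of the path at B3LYP-D3(BJ)/def2-SVP in the gas phase. Beside it stands a 68.9 kcal/mol barrier in electronic energy above the minimum at the reactant end of the path at ωB97M-V/def2-TZVP//B3LYP-D3(BJ)/def2-SVP in the gas phase. On the height, the blind forecast of 42.0 kcal/mol for the barrier in electronic energy above the minimum at the reactant end of the path at B3LYP-D3(BJ)/def2-SVP in the gas phase was 25.5 kcal/mol too low. As for the place of the saddle point, the blind forecast that the transition state would be central does not hold: judged by how far the bond changes have come, the transition state is late. How many stages does the path have? The forecast that the path would run in two stages does not hold: along the path the bonds change in one stage. Now the sequence of C3-N4 and C5-C3: the forecast that C3-N4 would change before C5-C3 along the path has the numbers leaning in its favour: the bond orders at the transition state put C3-N4 ahead, though the lead is not wide enough on every measure for a firm call.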